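What could the forecaster see, and what was hidden? It saw the drawn reactant `[H]/N=[C:6]1\[CH:5]=[CH:8]C(C)N\[C:2]1=N\[H]`, the drawn product `[H]/N=[C:2]1/NC(C)[CH:8]1[CH:5]=[C:6]=N`, and the four bonds that change. It saw no length, no bond order and no energy from the calculation.

What do the structures say by themselves? The reactant is a ring of six atoms in which C2 and C6 are neighbours, and each of them carries an imine group outside the ring. C6 is bonded to C5, and C5 is drawn with a double bond to C8. In the product C2 sits in a ring of four atoms, next to C8, while C5 and C6 hang outside that ring as a cumulated chain that closes with nitrogen. Between the two drawings C2-C8 forms and C2-C6 breaks. C6-C5 rises to a double bond, and C5-C8 drops to a single bond. The four reacting atoms make a ring of four at the saddle point.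

How high did the forecaster put the barrier? The forecaster reasoned that moving a carbon from one terminus of a three-carbon unit to the other is intrinsically costly. It thought that the imine on C6 and the two nitrogens around C2 could ease the saddle point somewhat by sharing out charge. The forecaster judged the product to be clearly above the reactant in energy, and it expected the barrier to be high for both reasons.

Where did it put the transition state? The forecaster inferred from the energy cost of the step that the transition state should be late. It expected the new bond to be fairly short there, and it expected the breaking bond to be well stretched.

Bond orders (Wiberg, IAO basis) and IAO charges are ours, at B3LYP-D3(BJ)/def2-SVP on the geometries of the RGD1 data set. The saddle point and the energies are that set's own: electronic energies at B3LYP-D3/TZVP in the gas phase, each side as the set optimised it. The set assigned the saddle point to this reaction with a trained classifier, and it reports no path followed from it at a DFT level.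

What does the saddle point look like? The calculation gives 2.34 Å for C2-C8 and 2.31 Å for C2-C6 at the transition state. On how far each has changed: C2-C8 stands at 38% of its change in bond order, and C2-C6 stands at 76% of its change in bond order. For the pair as a whole, on average the two forming and breaking bonds stand at 57% of their change in bond order.

What are the energies? The calculation gives a barrier above the reactant that comes to 91.3 kcal/mol. Between the two sides it gives a reaction energy of 31.1 kcal/mol. For the back reaction that leaves a reverse barrier of 60.2 kcal/mol above the product.

What became of each item? On the forming bond: the blind forecast of 2.05 Å for C2-C8 at the transition state is 0.29 Å shorter than the calculated value. On the breaking bond: the forecast of 2.25 Å for C2-C6 is 0.06 Å shorter than the calculated value and counts as a hit. On the position of the saddle point: the blind forecast that the transition state would be late does not hold: the transition state is central. On the barrier: the blind forecast of 45.0 kcal/mol for the barrier lies 46.3 kcal/mol under the calculated value.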